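`Cl[C@H:6]1[CH2:10][C@H:3]2[CH:7]=[CH:9][C@@H:2]1[CH:1]=[CH:8]2`

Notes to self on this pair. Start with the drawings. Each reactant is a bicyclic diene with two saturated bridge carbons, C6 and C10, spanning C2 and C3. The chloro member is `Cl[C@H:6]1[CH2:10][C@H:3]2[CH:7]=[CH:9][C@@H:2]1[CH:1]=[CH:8]2` and the methyl member is `C[C@@H:6]1[CH2:10][C@H:3]2[CH:8]=[CH:1][C@@H:2]1[CH:9]=[CH:7]2`. The two differ only in the group on C6, and C6 is itself a reacting atom: its bond to C2 breaks in this step. C10, next to it, is a plain methylene end and loses its bond to C3. So two bonds break, C2-C6 and C3-C10, and C6-C10 rises to a double bond. The six ring carbons leave as benzene, and C6 and C10 leave as an alkene that still bears the group.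

The forecaster reasoned that C6 would take on p character as C2-C6 stretched. Both groups should help such a centre, methyl through its neighbouring bonds and chlorine through lone-pair donation. Chlorine should also weaken C2-C6 in the reactant and make that bond easier to stretch. The chloroalkene should gain a conjugation that a methyl group could not match. The forecaster concluded that the chloro member would have the lower barrier; it also guessed the size of the gap.

For the energies, barriers are counted from the reactant at its lowest located minimum; unless something else is named they are given in electronic energy, in the gas phase, at ωB97M-V/def2-TZVP//B3LYP-D3(BJ)/def2-SVP. The blind forecast that the chloro member would have the lower barrier does not hold: the barrier in electronic energy above the reactant at its lowest located minimum at ωB97M-V/def2-TZVP//B3LYP-D3(BJ)/def2-SVP in the gas phase for the methyl member, 35.5 kcal/mol, is lower than that for the chloro member, 37.6 kcal/mol. On the size of the gap, the blind forecast of 1.5 kcal/mol for the gap by which the chloro member would lie below the other, both barriers taken in electronic energy above the reactant at its lowest located minimum at ωB97M-V/def2-TZVP//B3LYP-D3(BJ)/def2-SVP in the gas phase, came out 3.6 kcal/mol too large. Set side by side, the barrier in electronic energy above the reactant at its lowest located minimum at ωB97M-V/def2-TZVP//B3LYP-D3(BJ)/def2-SVP in the gas phase of the chloro member lies 2.1 kcal/mol above that of the methyl member.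

Now the transition states. The bond orders are of Wiberg's kind, in the IAO basis and the charges are IAO charges, at B3LYP-D3(BJ)/def2-SVP. C2-C6 is the bond at the carbon with the group, and C3-C10 is the bond at the methylene end. How long is each of them?

C3-C10 at the transition state of the chloro member, 2.07 Å, is shorter than C2-C6, 2.13 Å, and C3-C10 at the transition state of the methyl member, 2.07 Å, is shorter than C2-C6, 2.14 Å. C2-C6 and C3-C10 are about equally far along at the transition state of the methyl member. Across the pair, the two members are about the same in the C3-C10 distance, the C2-C6 distance, the charge on C3, the charge on C2 and the charge on C10, all at the transition state.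

What charge sits on C6, the carbon with the group? The charge on C6 at the transition state of the methyl member, -0.12 e, is more positive than that at the transition state of the chloro member, -0.15 e. And where on the path does the saddle point stand? The transition state is central in both members.

Where does the step end? The reaction energy in electronic energy between the separate, relaxed molecules of the two sides at ωB97M-V/def2-TZVP//B3LYP-D3(BJ)/def2-SVP in the gas phase for the chloro member, 0.9 kcal/mol, is higher than that for the methyl member, -1.9 kcal/mol.

Back to the barriers, now with the method that produced the geometries: the barrier in electronic energy above the reactant at its lowest located minimum at B3LYP-D3(BJ)/def2-SVP in the gas phase for the methyl member, 28.5 kcal/mol, is lower than that for the chloro member, 30.7 kcal/mol.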